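`C=C/[CH:8]=[N+:9](/C)[O-:5].c1coc(C[C:4]#[CH:1])n1>>C=C[C@@H:8]1[N:9](C)[O:5][CH:1]=[C:4]1Cc1ncco1`

`C/[CH:8]=[N+:9](/C)[O-:5].c1coc(C[C:4]#[CH:1])n1>>C[C@H:8]1[N:9](C)[O:5][CH:1]=[C:4]1Cc1ncco1`

One class holds both reactions shown: taken from left to right as drawn, either one is a 1,3-dipolar cycloaddition of a nitrone to an alkyne.

Both the vinyl member and the methyl member have the same alkyne on the left-hand side: its terminal carbon C1 carries hydrogen, and its inner carbon C4 carries a methylene link to an oxazole ring. Beside the alkyne stands a nitrone, in which C8 is doubly bonded to N9 and O5 is bonded to N9, with a positive formal charge on N9 and a negative one on O5. The right-hand side of each reaction is a single molecule with a five-membered ring made up of C8, N9, O5, C1 and C4. Two bonds are new there: C8-C4 and O5-C1. C8-N9 drops to a single bond, C4-C1 drops from a triple to a double bond, and the formal charges on N9 and O5 are gone. The one group that differs stands on C8: a vinyl group in the vinyl member, a methyl group in the methyl member. On the left-hand side it is attached to the carbon of the C8-N9 double bond; on the right-hand side it is attached to the ring carbon C8, now bonded to both N9 and C4. On either side, then, the group sits directly on an atom whose bonds change.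

The four numbers rest on the structures optimised in the gas phase; both reaction energies are defined alike: the difference between the separate, relaxed molecules of the two sides, with the left-hand side subtracted; reaction energies are ranked with their signs, the more negative being the lower, and not ranked at 1.0 kcal/mol or less apart; the four reaction energies are electronic energies, computed at B3LYP-D3(BJ)/def2-SVP.

In the gas phase the reaction energy of the vinyl member is -45.2 kcal/mol and that of the methyl member -50.3 kcal/mol; the difference comes to 5.1 kcal/mol, and the lower value belongs to the methyl member.

Taken in a conductor-like polarizable continuum model of toluene, the reaction energy is -41.7 kcal/mol in the vinyl member's case and -47.1 kcal/mol in the methyl member's; the difference comes to 5.4 kcal/mol, and the lower value belongs to the methyl member.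

The difference, the methyl member's reaction energy less the vinyl member's, is itself a reaction energy: that of a formal exchange, the methyl member's reaction run forwards and the vinyl member's run backwards.

On going from the gas phase to the conductor-like model of toluene the reaction energy of the vinyl member shifts by +3.5 kcal/mol, the one of the methyl member by +3.2 kcal/mol: the difference goes from -5.1 kcal/mol to -5.4 kcal/mol, a change of 0.3 kcal/mol.

In this class, where 482 pairs of 461 reactions are counted, the median shift of a reaction energy is 2.9 kcal/mol in size, the median change of a difference 0.2 kcal/mol; eight in ten differences change by 0.5 kcal/mol or less; a lower member is named in the gas phase in 315 pairs; in the conductor-like model of toluene that member stays lower in 299, gives way in none, and the call is too close in 16; this pair was itself counted for the class.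

Given a further pair from this class, the difference in the conductor-like model of toluene can be put equal to the one in the gas phase, a rule that is off by 0.5 kcal/mol or less eight times out of ten; in 299 of the 315 ranked pairs the lower member stays the same; for a single reaction energy the median shift is 2.9 kcal/mol: at least twice a difference's 0.2 kcal/mol; whether the continuum model is right in itself, these counts do not say.

In this pair the difference changes by 0.3 kcal/mol, within the rule's 0.5 kcal/mol; the ranking is the same both times: the methyl member lies lower in the gas phase and in the conductor-like model of toluene.

How often such an estimate holds was counted on some computed cases of the class; for further cases it may hold less often.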